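`c1ccc([N-:8][N+:2]#[CH:5])cc1.COC(=O)OC[C:3]#[CH:7]`

Question: what does a chloro group on C5, in place of hydrogen, do to the barrier of the ring-closing step and to its transition state?

What stays the same comes first. Both reactions use the alkyne partner `[CH:7]#[C:3]COC(=O)OC`, whose carbonate group is held by a methylene on C3, while C7 carries a hydrogen. Both have a phenyl group on N8, and in both the bonds C5-C7 and N8-C3 form. The hydrogen member is drawn as `c1ccc([N-:8][N+:2]#[CH:5])cc1.COC(=O)OC[C:3]#[CH:7]>>COC(=O)OC[c:3]1[n:8](-c2ccccc2)[n:2][cH:5][cH:7]1`. The chloro member starts from `ClC#[N+][N-]c1ccccc1` and ends at `COC(=O)OCc1cc(Cl)nn1-c1ccccc1`.

The one change is the group on C5, and C5 is itself a reacting atom. It holds the varied group directly and is one end of the new bond C5-C7. The group stays in place in the product, where C5 stands in the new ring between N2 and C7.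

Three things are open. How high is the barrier of each member? What charges sit on the reacting atoms at the transition state? Where does each step end?

Energies are given in electronic energy at ωB97M-V/def2-TZVP//B3LYP-D3(BJ)/def2-SVP in the gas phase and a barrier is counted from the separated molecules, unless something else is named. For the barrier itself, the calculation finds that going from the hydrogen member to the chloro member lowers the barrier in electronic energy above the separated molecules at ωB97M-V/def2-TZVP//B3LYP-D3(BJ)/def2-SVP in the gas phase by 3.1 kcal/mol, from 5.9 kcal/mol to 2.8 kcal/mol.

Now the transition state of each member. Here, by bond order is meant the Wiberg bond order in the IAO basis, by charge the IAO charge, at B3LYP-D3(BJ)/def2-SVP. The transition state is early in both members.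

The bond to ask about next is C5-C7, with the varied group on one of its ends. What charge does C5 carry? The charge on C5 at the transition state of the hydrogen member, -0.12 e, is more negative than that at the transition state of the chloro member, -0.05 e.

The other new bond is N8-C3. N8 is joined to N2, and N2 to C5, so this bond stands two atoms away from the varied position. What charge does N8 carry? The charge on N8 at the transition state of the hydrogen member, -0.21 e, is more negative than that at the transition state of the chloro member, -0.18 e.

What of the remaining measures of the two transition states? Here the two members are about the same in the mean share of their change in bond order that the two forming bonds have made, the charge on C7, the charge on C3 and the synchronicity, all at the transition state.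

Where does each step end? Each ends at its ring product, and the reaction energy in electronic energy between the separate, relaxed molecules of the two sides at ωB97M-V/def2-TZVP//B3LYP-D3(BJ)/def2-SVP in the gas phase for the chloro member, -119.7 kcal/mol, is lower than that for the hydrogen member, -113.3 kcal/mol.

What do the two barriers come to with the method used for the geometries? The barrier in electronic energy above the separated molecules at B3LYP-D3(BJ)/def2-SVP in the gas phase for the chloro member, -1.3 kcal/mol, is lower than that for the hydrogen member, 2.1 kcal/mol.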